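How far along its path does the saddle point of this step lie, and does it stand where the other steps of its class stand?

Let us begin at the reactant end of the path, before any bond has started to change, and look at the two molecules as drawn: `C/[N:6]=[N+:5](\C)[N-:2]C(=O)C(F)(F)F.O=[N+]([O-])[CH:7]=[CH2:4]>>C[N:6]1[N:5](C)[N:2](C(=O)C(F)(F)F)[C@@H:7]([N+](=O)[O-])[CH2:4]1`. The step drawn here, read from left to right, is a 1,3-dipolar cycloaddition of an azimine to an alkene.

Take the left-hand molecule atom by atom. It holds an open chain of three nitrogens, N6, N5 and N2. N6 carries a methyl group and is joined to N5 by a double bond. N5 carries a methyl group of its own and the formal positive charge. N2 is joined to N5 by a single bond and carries the formal negative charge. N2 also bears a trifluoroacetyl group: a carbonyl carbon sits directly on N2, and a trifluoromethyl group sits on that carbonyl carbon.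

The right-hand molecule is nitroethene. C7 and C4 are joined by a double bond. C7 carries the nitro group and one hydrogen, and C4 is the methylene end, with two hydrogens.

Now read the product against these structures. The new bond N6-C4 forms, joining the methyl-bearing end of the nitrogen chain to the methylene end of the alkene. The new bond N2-C7 forms, joining the acylated end of the chain to the carbon that bears the nitro group. Two bonds form and none breaks. N6-N5 drops to a single bond, and C4-C7 drops to a single bond. The drawing shows N5-N2 as a single bond on both sides.

The product is a ring of five atoms, three nitrogens and two carbons, running N6, N5, N2, C7, C4 and back to N6. Every group stays where it was: a methyl group on N6, a methyl group on N5, the trifluoroacetyl group on N2 and the nitro group on C7, with C4 now a ring methylene. The formal charges of the nitrogen chain are gone, and the nitro group keeps its own. C7 is a stereocentre, drawn with one configuration.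

At the saddle point the reacting atoms form a ring of five atoms, and the shape is endo.

A bond's progress is the share made of its change in Wiberg bond order from end to end of the path; the energies, electronic, in the gas phase, at B3LYP-D3(BJ)/def2-SVP, count from the complex of the two partners. The step has a barrier of 11.0 kcal/mol and a reaction energy of -30.0 kcal/mol. At the saddle point N6-C4 measures 1.90 Å (bond order 0.52) and N2-C7 measures 2.25 Å (bond order 0.27). On the mean the two forming bonds have come 39% of their way at the saddle point; the 45 steps of its class computed alike show a median of 39%, eight of ten between 35% and 41%: this step lies inside that span. Up to a reaction energy of -26.9 kcal/mol, their median, these steps make up the more downhill half, with saddle points at a median of 38%; the other half at 40%: in this class the bonds have come less far at the saddle points of the more downhill steps; this step is of the more downhill half. Three classes computed alike, in the order of their median reaction energies, each with that median and with the median of how far the bonds have come at its saddle points: 274 steps of the kind a retro-Diels-Alder loss of dinitrogen from a 3,6-dihydropyridazine to a diene: -31.5 kcal/mol, 38%; this step's own class, 45 steps: -26.9 kcal/mol, 39%; 409 steps of the kind a retro-hetero-Diels-Alder loss of carbon dioxide from a 3,6-dihydro-2-pyranone to a diene: -0.4 kcal/mol, 53%. In this step's class the bonds have come within 4 points of the class's median in eight of ten or more of the steps: so much to allow for on a next step of the class; less far the more downhill that next step is.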